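Notes to self on the carbonyl oxide plus nitroalkene step. On seeing the structures, the forecaster thought of a three-atom dipole adding across a carbon-carbon double bond. That much can be read from the drawing: `[CH2:4]=[O+:5][O-:1].O=[N+]([O-])/[CH:7]=[CH:3]/C(F)(F)F>>O=[N+]([O-])[C@@H:7]1[O:1][O:5][CH2:4][C@H:3]1C(F)(F)F`. To fix the names, partner A is `[CH2:4]=[O+:5][O-:1]`, which bears O1, C4 and O5, and partner B is `O=[N+]([O-])/[CH:7]=[CH:3]/C(F)(F)F`, which bears C3 and C7. Two new bonds are needed. C4-C3 forms, and O1-C7 forms, and that closes a five-membered ring with two neighbouring oxygens in the product `O=[N+]([O-])[C@@H:7]1[O:1][O:5][CH2:4][C@H:3]1C(F)(F)F`. The double bond C3-C7 drops to a single bond, and C4-O5 drops to a single bond as well. In the drawing the nitro group stands on C7 and the trifluoromethyl group on C3. The saddle point that was located is the exo one.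

Now the forecast, kept short. The forecaster reasoned that the dipole has a high filled orbital centred on its terminal oxygen. It reasoned that the nitro group and the trifluoromethyl group both pull density out of the alkene, so that the empty orbital of the alkene should lie low. The forecaster concluded that the two partners are well paired and that the barrier should be a small positive one above the separated species. On the geometry, the forecaster argued that the oxygen end is the more nucleophilic terminus, so the bond from oxygen should be the more advanced of the two. The bond from the dipole's carbon was expected to trail and to be the longer one. The forecaster judged that a small barrier with a strongly energy-releasing ring closure should give an early transition state, with both new bonds still long.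

On to the calculation, geometry before energy. For the carbon-carbon contact the optimised saddle point has a C4-C3 distance of 2.48 Å at the transition state. For that length, the forecast of 2.35 Å for C4-C3 is 0.13 Å shorter than the calculated value and counts as a hit. The oxygen-carbon contact comes out as an O1-C7 distance of 2.29 Å. The forecast of 2.05 Å for O1-C7 is 0.24 Å shorter than the calculated value. For my own reference, the ring when finished has a C4-C3 distance of 1.53 Å at the product end of the path and an O1-C7 distance of 1.37 Å.

How far along are the bonds at the saddle point? A convention is needed here: charges are IAO charges and bond orders are Wiberg bond orders in the IAO basis, at B3LYP-D3(BJ)/def2-SVP. With that in hand, the bond order of C4-C3 at the transition state, 0.18, and that of O1-C7, 0.20, are about the same. The two bonds that started out as double bonds show a C4-O5 bond order of 1.47 at the transition state and a C3-C7 bond order of 1.67. Counted as progress, the two forming bonds have made 12% of their change in bond order on average. Worth noting beside it is a synchronicity of 0.94 at the transition state. As for where the saddle point lies along the path, the blind forecast that the transition state would be early holds: this is an early transition state.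

The orbitals are worth a line in these notes: the gap from the HOMO of partner A to the LUMO of partner B at B3LYP-D3(BJ)/def2-SVP, 3.4 eV, is smaller than the gap from the HOMO of partner B to the LUMO of partner A at B3LYP-D3(BJ)/def2-SVP, 6.1 eV.

Then the energies, with the convention stated once: unless something else is named, an energy here is an electronic energy at ωB97M-V/def2-TZVP on geometries from B3LYP-D3(BJ)/def2-SVP in the gas phase, and a barrier is counted from the separated molecules. The ring closure itself comes with a -75.4 kcal/mol reaction energy in electronic energy between the separate, relaxed molecules of the two sides at ωB97M-V/def2-TZVP//B3LYP-D3(BJ)/def2-SVP in the gas phase. Splitting the climb into its parts, the 2.2 kcal/mol of electronic energy to distort partner A, the 2.5 kcal/mol of electronic energy to distort partner B and the electronic interaction energy of -16.4 kcal/mol between them add up to the barrier of -11.7 kcal/mol in electronic energy above the separated molecules at B3LYP-D3(BJ)/def2-SVP in the gas phase. One check on the medium that I want to remember: going from the gas phase to the SMD (solvation model based on density) continuum model of acetonitrile at B3LYP-D3(BJ)/def2-SVP, in electronic energy, raises the barrier, counted from the separated molecules, by 2.5 kcal/mol. Another check is on the method: keeping the structures of the saddle point and of the minima on both sides as B3LYP-D3(BJ)/def2-SVP gave them, the barrier in electronic energy above the separated molecules in the gas phase is -11.7 kcal/mol at B3LYP-D3(BJ)/def2-SVP, -6.7 kcal/mol at B3LYP-D3(BJ)/def2-TZVP, -11.0 kcal/mol at M06-2X/6-31G(d), -7.8 kcal/mol at PBE0-D3(BJ)/def2-TZVP and -7.8 kcal/mol at ωB97M-V/def2-TZVP. Regarding the height of that barrier, the blind forecast of 6.0 kcal/mol for the barrier in electronic energy above the separated molecules at ωB97M-V/def2-TZVP//B3LYP-D3(BJ)/def2-SVP in the gas phase lies 13.8 kcal/mol over the calculated value.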